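Problem. Consider the step `O[CH:9]=[CH2:4].C1O[C:6]1([OH:3])[OH:8]>>C1O[C:6]1=[O:8].O[CH:9]([OH:3])[CH3:4]`, in which `OC1(O)CO1` hands a hydroxyl group and a hydrogen to the double bond of `C=CO`. At B3LYP/def2-SVP on geometries from B3LYP-D3(BJ)/def2-SVP, in the gas phase, what is the barrier as electronic energy, counted from the separated molecules? How long is each forming or breaking bond at the transition state?

Solution. Read the drawn structures. C4-H8 forms and C9-O3 forms on the alkene; H8-O8 breaks and O3-C6 breaks on the ring carbon. C6-O8 rises to a double bond, and C9-C4 drops to a single bond. The reacting atoms close a ring of six.

The forecaster reasoned that the polarity of the two partners should suit these bond changes, but that the unstable carbonyl product should reward the breaking bonds poorly, and that a transfer of this kind should carry a large barrier. For the hydrogen, the forecaster expected the oxygen to keep a tight hold, with the new bond to carbon still well stretched.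

On the energy, the blind forecast of 36.0 kcal/mol for the barrier in electronic energy above the separated molecules at B3LYP/def2-SVP//B3LYP-D3(BJ)/def2-SVP in the gas phase came out 6.4 kcal/mol too high. On the new bond to carbon, the blind forecast of 1.40 Å for C4-H8 at the transition state came out 0.23 Å too long. On the bond to oxygen, the forecast of 1.22 Å for H8-O8 came out 0.43 Å too short. As for the sequence at this level, along the path H8-O8 changes before C9-O3, and along the path O3-C6 lags behind C4-H8.

To sum up, the barrier is 29.6 kcal/mol in electronic energy, counted from the separated reactants, at B3LYP/def2-SVP in the gas phase. At the saddle point C4-H8 is 1.17 Å, C9-O3 is 2.15 Å, H8-O8 is 1.65 Å and O3-C6 is 1.50 Å.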